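`C[C:6](=[CH2:9])[C:5](F)=[CH2:1].CC(=O)OC[CH:7]=[O:8]>>CC(=O)OC[C@@H:7]1[CH2:9][C:6](C)=[C:5](F)[CH2:1][O:8]1`

`C[C:6](=[CH2:9])[C:5](F)=[CH2:1].C1COC([CH:7]=[O:8])O1>>C[C:6]1=[C:5](F)[CH2:1][O:8][C@H:7](C2OCCO2)[CH2:9]1`

The pair shown is made of two reactions of a single class: each time, from left to right as drawn, a hetero-Diels-Alder reaction of a diene with a heterodienophile.

A single group separates the two structures: the acetoxymethyl member bears an acetoxymethyl group on C7, and the 1,3-dioxolan-2-yl member bears a 1,3-dioxolan-2-yl group on the same atom. The left-hand side of each reaction consists of two separate molecules: a diene with fluorine on C5 and a methyl group on C6, its double bonds being C9-C6 and C5-C1, and an aldehyde whose carbonyl bond is C7-O8. The right-hand side of each consists of one molecule, built around a ring of six atoms: O8, C7, C9, C6, C5 and C1. The right-hand side has two bonds that the left-hand side lacks: C9-C7 forms and C1-O8 forms. No link between two atoms is gone; C9-C6, C5-C1 and C7-O8 each drops to a single bond, and C6-C5 rises to a double bond. The changed group stands directly on C7 on both sides, an atom whose bonds change: on the left-hand side on the carbonyl carbon, on the right-hand side on the ring carbon bonded to O8 and C9.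

Lower means more negative or less positive, and a lower member is named only where the two differ by more than 1.0 kcal/mol; the same structures, those optimised at B3LYP-D3(BJ)/def2-SVP, are used at both levels; what is compared throughout is the electronic reaction energy in the gas phase; both reaction energies are defined alike: the difference between the separate, relaxed molecules of the two sides, with the left-hand side subtracted.

At B3LYP-D3(BJ)/def2-SVP, -28.8 kcal/mol is computed as the reaction energy of the acetoxymethyl member, -32.4 kcal/mol as that of the 1,3-dioxolan-2-yl member: a difference of 3.6 kcal/mol, and the 1,3-dioxolan-2-yl member lies lower.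

The reaction energies at ωB97M-V/def2-TZVP are -27.2 kcal/mol (the acetoxymethyl member) and -31.6 kcal/mol (the 1,3-dioxolan-2-yl member); the 1,3-dioxolan-2-yl member's reaction energy is the lower of the two, by 4.4 kcal/mol.

The 1,3-dioxolan-2-yl member's reaction energy less the acetoxymethyl member's equals the energy of an exchange on paper, in which the 1,3-dioxolan-2-yl member's reaction runs forwards and the acetoxymethyl member's backwards.

The acetoxymethyl member's reaction energy shifts by +1.6 kcal/mol between B3LYP-D3(BJ)/def2-SVP and ωB97M-V/def2-TZVP; the 1,3-dioxolan-2-yl member's shifts by +0.8 kcal/mol: the difference goes from -3.6 kcal/mol to -4.4 kcal/mol, a change of 0.8 kcal/mol.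

In this class, where 1,499 pairs of 1,358 reactions are counted, 0.5 kcal/mol is the median size of a difference's change, 1.3 kcal/mol that of a reaction energy's shift; in eight pairs out of ten the change is 1.3 kcal/mol or less; a lower member is named at B3LYP-D3(BJ)/def2-SVP in 1,075 pairs; at ωB97M-V/def2-TZVP that member stays lower in 960, gives way in 2, and the call is too close in 113; this pair is one of the pairs counted for the class.

On a further pair from this class, the difference at B3LYP-D3(BJ)/def2-SVP is kept as the estimate at ωB97M-V/def2-TZVP, with 1.3 kcal/mol either way covering eight cases out of ten; the ranking is kept in 960 of 1,075 ranked pairs; one reaction energy alone shifts by 1.3 kcal/mol in the median, at least double the 0.5 kcal/mol of a difference; the accuracy of either level is not what these counts test.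

In this pair the difference changes by 0.8 kcal/mol, within the rule's 1.3 kcal/mol; and the 1,3-dioxolan-2-yl member keeps the lower reaction energy from B3LYP-D3(BJ)/def2-SVP to ωB97M-V/def2-TZVP.

How often such an estimate holds was counted on some computed cases of the class; for further cases it may hold less often.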